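In `CCC[C:2](=O)[O:3]/[C:8](C)=[CH:7]\[C:4](CC)=[O:6]>>CCC[C:2](=O)[O:6]/[C:4](CC)=[CH:7]\[C:8](C)=[O:3]` one bond has to be made and one broken: O6-C2 forms and O3-C2 breaks. C2 is the carbonyl carbon of the butanoyl group, and in the reactant it is tied through O3 to C8, which also bears a methyl group and stands in a double bond to C7. C7 carries one hydrogen and links C8 to C4, and C4 bears an ethyl group and the ketone oxygen O6. Read from oxygen to oxygen, the drawn skeleton is a chain of five atoms, O3, C8, C7, C4 and O6, and the double bond between C7 and C8 holds O3 and C4 on the same side.

The butanoyl group thus starts on one end of that chain and has to finish on the other. C2 keeps its propyl chain and its doubly bonded oxygen throughout. Moving C2 alone gives no valid structure: O3, once free of C2, has one bond too few, and O6, still doubly bonded to C4 and now bound to C2, has one too many. The chain therefore has to change with it: C8-O3 rises to a double bond, C7-C8 drops to a single bond, C4-C7 rises to a double bond and O6-C4 drops to a single bond. The product is an isomer of the same build, with the ester oxygen O6 on the carbon that bears the ethyl group and with O3 as the ketone oxygen on the carbon that bears the methyl group. Its double bond between C4 and C7 holds O6 and C8 on the same side. Neither structure carries a formal charge, and no atom leaves the molecule.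

Each number in a solvent rests on single points at the gas-phase geometries, in electronic energy at B3LYP-D3(BJ)/def2-SVP, and is set against the gas phase; the barrier is counted from the minimum at the reactant end of the path; up to 0.5 kcal/mol counts as about the same. For this transfer of C2 from O3 to O6 the calculation finds a barrier of 13.1 kcal/mol in the gas phase. The conductor-like model raises the barrier by 0.5 kcal/mol in acetonitrile and raises it by 0.3 kcal/mol in toluene: both count as about the same as in the gas phase. SMD raises the barrier by 0.2 kcal/mol in acetonitrile and leaves it unchanged to the tenth of a kcal/mol in toluene: both count as about the same as in the gas phase. For each solvent the two continuum models, the conductor-like one and SMD, give barriers within 0.5 kcal/mol of each other. Charges are IAO charges. The labelled atoms are the carbonyl carbon C2, the two oxygens O3 and O6 and the chain carbons C4, C7 and C8, and the bonds that change at them are O6-C2, O3-C2, C4-C7, C8-O3, O6-C4 and C7-C8. Signs aside, the labelled atoms bear 0.14 e more charge at the transition state than at the reactant end of the path. Of every 100 steps computed alike whose labelled atoms bear over 0.10 e more charge, signs aside, at the transition state, acetonitrile in the conductor-like model lowers the barrier in 62, leaves it about the same in 21 and raises it in 17: this step is one of the 21 with about the same barrier; in SMD acetonitrile leaves this step's barrier about the same.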